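`C1CC1[N+:9](=[CH2:1])[O-:4].FC(F)(F)[N:7]=[CH2:5]`

Which bonds must be made, and which must change, among the atoms C1, N9, O4, N7 and C5? You read them off the reaction as drawn: `C1CC1[N+:9](=[CH2:1])[O-:4].FC(F)(F)[N:7]=[CH2:5]>>FC(F)(F)[N:7]1[CH2:1][N:9](C2CC2)[O:4][CH2:5]1`. As drawn, from left to right, this step is a 1,3-dipolar cycloaddition of a nitrone to an imine.

Take the nitrone on the left, `[CH2:1]=[N+:9]([O-:4])C1CC1`. What does it bear? Its carbon C1 is a methylene end, with two hydrogens, and it is double-bonded to N9. N9 carries the formal positive charge and holds two other groups: the oxygen O4, with the formal negative charge, and a cyclopropyl group, a three-membered carbon ring attached through one of its carbons. Now the partner, the imine `[CH2:5]=[N:7]C(F)(F)F`. Here C5 is again a methylene end, double-bonded to N7, and N7 carries a trifluoromethyl group, three fluorines on one carbon. Look at what that leaves: C1 and C5 bear only hydrogens, and the two substituents, cyclopropyl and trifluoromethyl, sit on the nitrogens next to them.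

Which atom meets which? The product `FC(F)(F)[N:7]1[CH2:5][O:4][N:9](C2CC2)[CH2:1]1` tells you. Walk round its ring: N7 to C1, C1 to N9, N9 to O4, O4 to C5, C5 back to N7. That makes five atoms: two nitrogens, two carbons and one oxygen.

Two bonds form, C1-N7 and O4-C5. Each joins an end of the nitrone to an end of the imine: the carbon end C1 goes to the imine nitrogen, and the oxygen end O4 goes to the imine carbon. What becomes of the double bonds? C1-N9 drops to a single bond, and N7-C5 drops to a single bond. N9-O4 is drawn as a single bond on both sides. Does anything break? As drawn, no bond breaks, and every atom of both molecules stands in the product. The formal charges on N9 and O4 are gone there. C1 now stands between the two nitrogens, and C5 stands between N7 and O4, while the cyclopropyl group stays on N9 and the trifluoromethyl group stays on N7. The transition state has the exo shape, and at the saddle point the reacting atoms form a ring of five atoms.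

At B3LYP-D3(BJ)/def2-SVP in the gas phase: electronic energies, counted from the complex of the two partners; a bond's progress is the share made of its change in Wiberg bond order between the path's two ends. 10.8 kcal/mol is the barrier, -17.2 kcal/mol the reaction energy. At the saddle point C1-N7 measures 2.25 Å (bond order 0.29) and O4-C5 measures 1.77 Å (bond order 0.56). At the saddle point the two forming bonds have come 43% of their way on the mean; its class, 39 steps computed alike, has a median of 44%, with eight of ten from 39% to 47%: this step lies inside that span. Up to a reaction energy of -12.6 kcal/mol, their median, these steps make up the more downhill half, with saddle points at a median of 43%; the other half at 46%: in this class the bonds have come less far at the saddle points of the more downhill steps; this step is of the more downhill half. Beside two other classes computed alike, from the most downhill on, each with its median reaction energy and the median of how far the bonds have come at its saddle points: a gas-phase insertion of a singlet carbene into the O-H bond of a single alcohol molecule, 31 steps: -60.7 kcal/mol, 59%; this step's class, 39 steps: -12.6 kcal/mol, 44%; a loss of dinitrogen from a 2,5-disubstituted tetrazole to a nitrile imine, 215 steps: +18.9 kcal/mol, 68%. Eight of ten or more of the steps of this step's class keep within 5 points of its median; allow for as much on a next step of the class; less far the more downhill that next step is.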